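What happens to the atoms in this step, and how high is its barrier?

Look at the groups around the reacting atoms in the reaction as drawn: `C/[CH:2]=[S+:8]/[O-:1].O=C(c1ccco1)[CH:3]=[CH2:9]>>C[C@@H:2]1[S:8][O:1][CH2:9][C@H:3]1C(=O)c1ccco1`. On the left stands `C/[CH:2]=[S+:8]/[O-:1]`, a chain of three heavy atoms, C2, S8 and O1. C2 bears a methyl group and one hydrogen and is double-bonded to S8. S8 carries the formal positive charge, and O1, singly bonded to S8, carries the formal negative charge. The partner, `[CH2:9]=[CH:3]C(=O)c1ccco1`, has a carbon-carbon double bond between C3 and C9. C9 is a methylene end with two hydrogens and no other group. C3 bears one hydrogen and a carbonyl group, and the carbonyl carbon is joined to a furan ring at the ring carbon next to the ring oxygen.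

The step drawn here, read from left to right, is a 1,3-dipolar cycloaddition of a sulfine (a thiocarbonyl oxide) to an alkene.

Two bonds form, C2-C3 and O1-C9. The carbon with the methyl group joins the carbon with the carbonyl group, and the oxygen of the chain joins the methylene end. C2-S8 drops to a single bond, and C3-C9 drops to a single bond. The carbonyl group and the furan ring appear in the product as they are drawn in the reactant.

The product, `C[C@@H:2]1[S:8][O:1][CH2:9][C@H:3]1C(=O)c1ccco1`, has a new saturated five-membered ring with sulfur and oxygen bonded to each other, and it carries no formal charges. C2 now bears the methyl group and one hydrogen, C3 the carbonyl group and one hydrogen, and both are drawn as stereocentres.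

Both barriers are electronic energies in the gas phase, counted from the separated molecules, on geometries from B3LYP-D3(BJ)/def2-SVP. The path computed for this step runs through the exo saddle point. +11.4 kcal/mol: by so much this step's barrier moves from B3LYP-D3(BJ)/def2-SVP, 5.5 kcal/mol, to ωB97M-V/def2-TZVP, 16.9 kcal/mol. In its class, 423 steps computed alike, the same change comes to +11.7 kcal/mol in the median and to between +10.7 kcal/mol and +12.6 kcal/mol in eight of ten: this step lies inside that span. Add the class's median to a barrier at B3LYP-D3(BJ)/def2-SVP: in eight of ten or more of these steps the sum lay within 1.0 kcal/mol of the barrier at ωB97M-V/def2-TZVP; on a next step of the class allow for as much. Held against this step: the sum, 17.2 kcal/mol, lies 0.3 kcal/mol from the barrier at ωB97M-V/def2-TZVP, 16.9 kcal/mol: inside the allowance.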